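The forecaster in this case could see the reaction as drawn, the bonds that change, the level of theory and the medium. It could see no number of the calculation: no barrier, no length, no charge. The reaction as drawn is `[CH2:6]=[O+:9][O-:8].N#Cc1cccc([CH:2]=[CH2:4])c1>>N#Cc1cccc([C@@H:2]2[CH2:6][O:9][O:8][CH2:4]2)c1`. The step drawn here, read from left to right, is a 1,3-dipolar cycloaddition of a carbonyl oxide to an alkene. Partner A is `[CH2:6]=[O+:9][O-:8]`, which bears C6, O8 and O9, and partner B is `[CH2:4]=[CH:2]c1cccc(C#N)c1`, which bears C2 and C4.

In the drawing, C6 is doubly bonded to O9, O9 carries a formal positive charge, and O8 carries a formal negative charge. C2 and C4 are the two carbons of the vinyl group, and the cyano group stands meta to that group on the benzene ring. Two bonds form, C6-C2 and O8-C4, and C6-O9 and C2-C4 each drop to a single bond. The product carries a five-membered ring with two adjacent oxygen atoms.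

From these structures the forecaster mistakenly reasoned that O8 would be a powerful electrophile, though in a carbonyl oxide the terminal oxygen is the nucleophilic end and the carbon the electrophilic one. It reasoned that partner B should be most nucleophilic at C4. Attack there was thought to leave the developing positive character on the benzylic carbon C2, which the ring could stabilise. The forecaster expected both new bonds to form in one step. It argued that the partners were electronically very unequal and that the step should be strongly asynchronous. It expected O8-C4 to be well advanced at the transition state, while C6-C2 should lag far behind.

For the barrier, the forecaster reasoned that the cyano group would make the alkene a slightly weaker nucleophile and that this should nudge the barrier upward. It judged that the electronic barrier would be small on a strongly downhill step. The forecaster thought that tightening of the pair should still add to the barrier in free energy. It expected the transition state to be early, with the overall geometry still like that of the reactants.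

The calculation takes up these questions one at a time, starting with the geometry of the saddle point. The optimised structure has C6-C2 measuring 2.48 Å at the transition state; the forecast of 2.50 Å for C6-C2 was 0.02 Å too long, which counts as a hit. The other new bond appears with O8-C4 measuring 2.35 Å. The forecast of 2.02 Å for O8-C4 was 0.33 Å too short. For comparison, the closed ring has C6-C2 measuring 1.54 Å at the product end of the path and O8-C4 measuring 1.42 Å.

Lengths alone leave open how much bonding exists at the saddle point, and the electronic description comes next. The charges are IAO charges and the bond orders are of Wiberg's kind, in the IAO basis, at B3LYP-D3(BJ)/def2-SVP. The bond order of C6-C2 at the transition state, 0.19, and that of O8-C4, 0.21, are about the same. The saddle point also shows a bond order of 1.44 for C6-O9 at the transition state and a bond order of 1.67 for C2-C4. How far have the two new bonds come along the path? Here C6-C2 has made 17% of its change in bond order, and O8-C4 has made 18% of its change in bond order. At the transition state, O8-C4 and C6-C2 are about equally far along. The step is thus less asynchronous than the forecaster expected. On average the two forming bonds stand at 17% of their change in bond order at the transition state. On the look of the saddle point as a whole, the blind forecast that the transition state would be early holds: the saddle point is early.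

Electron flow between the two molecules is the next question. At the saddle point, partner A has taken up 0.03 e of charge at the transition state, and partner B has given up 0.03 e of charge at the transition state. The frontier orbitals of the separate partners stand beside this: partner A has the HOMO of partner A at -6.7 eV at B3LYP-D3(BJ)/def2-SVP and the LUMO of partner A at -2.6 eV at B3LYP-D3(BJ)/def2-SVP, and partner B has the HOMO of partner B at -6.9 eV at B3LYP-D3(BJ)/def2-SVP and the LUMO of partner B at -1.9 eV at B3LYP-D3(BJ)/def2-SVP. Pairing them across the two molecules, the gap from the HOMO of partner A to the LUMO of partner B at B3LYP-D3(BJ)/def2-SVP, 4.8 eV, is larger than the gap from the HOMO of partner B to the LUMO of partner A at B3LYP-D3(BJ)/def2-SVP, 4.3 eV.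

The remaining questions concern energy. Energies are given in free energy (low modes after Grimme, 1 atm) at ωB97M-V/def2-TZVP//B3LYP-D3(BJ)/def2-SVP in the gas phase, unless something else is named, and a barrier is counted from the complex of the two partners. The electronic distortion energy of partner A at B3LYP-D3(BJ)/def2-SVP in the gas phase, 3.0 kcal/mol, is larger than that of partner B, 1.8 kcal/mol. Opposite these distortions stands an electronic interaction energy of -12.2 kcal/mol between the two distorted partners at the transition state at B3LYP-D3(BJ)/def2-SVP in the gas phase. Across the whole step the calculation finds a -54.8 kcal/mol reaction energy in free energy (low modes after Grimme, 1 atm) between the minima at the two ends of the path at ωB97M-V/def2-TZVP//B3LYP-D3(BJ)/def2-SVP in the gas phase. For the height of the step, the result is a barrier in free energy (low modes after Grimme, 1 atm) above the complex of the two partners at ωB97M-V/def2-TZVP//B3LYP-D3(BJ)/def2-SVP in the gas phase that comes to 4.3 kcal/mol. The blind forecast of 9.0 kcal/mol for the barrier in free energy (low modes after Grimme, 1 atm) above the complex of the two partners at ωB97M-V/def2-TZVP//B3LYP-D3(BJ)/def2-SVP in the gas phase was 4.7 kcal/mol too high.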